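What does swapping one methyl group for a nitro group on a single alkene carbon do to the barrier of this cycloaddition? The reaction of the methyl member is `C[c:5]1[n:6][n:9][cH:3][n:10][n:4]1.C[C:11](C)=[CH2:2]>>C[C@:5]12[N:6]=[N:9][C@H:3]([N:10]=[N:4]1)[C:11](C)(C)[CH2:2]2`. The six-membered ring of `C[c:5]1[n:6][n:9][cH:3][n:10][n:4]1` holds four nitrogens and two carbons. One ring carbon, C5, carries a methyl group, and the other, C3, carries a hydrogen. The alkene has a bare methylene end, C2, and a substituted end, C11. In the methyl member the alkene is `C=C(C)C`, and in the nitro member it is `C=C(C)[N+](=O)[O-]`. Everything else is identical.

The changed group sits directly on C11, an atom that gains a bond. C3-C11 forms, and C5-C2 forms at the methylene end. C2-C11 drops to a single bond, while N4-N10 and N6-N9 gain double-bond character.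

Several things are open. Does the group on C11 move the barrier, and which way? Does the bond forming at C11 look any different at the transition state? Does C5-C2, one atom away from the group, respond at all? And where does the step end?

Energies come in here, and what follows is electronic energy at ωB97M-V/def2-TZVP on geometries from B3LYP-D3(BJ)/def2-SVP in the gas phase wherever nothing else is named, with each barrier counted from the separated molecules. Going from the methyl member to the nitro member raises the barrier in electronic energy above the separated molecules at ωB97M-V/def2-TZVP//B3LYP-D3(BJ)/def2-SVP in the gas phase by 2.7 kcal/mol, from 14.0 kcal/mol to 16.7 kcal/mol.

Now the transition states, beginning at the carbon that carries the group. The optimised structures show C3-C11 measuring 2.20 Å at the transition state of the methyl member, beside C3-C11 measuring 2.17 Å at the transition state of the nitro member. Then comes C5-C2, the new bond at the methylene end. Read within each structure, C5-C2 at the transition state of the methyl member, 2.10 Å, is shorter than C3-C11, 2.20 Å, and C3-C11 at the transition state of the nitro member, 2.17 Å, is longer than C5-C2, 2.08 Å.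

Lengths are one measure of a forming bond, and its bond order is another: by bond order is meant the Wiberg bond order in the IAO basis, at B3LYP-D3(BJ)/def2-SVP. How far has each new bond come in the two structures, and does C5-C2 differ between them? The two members are about the same in the C5-C2 distance, the share of its change in bond order that C5-C2 has made and the share of its change in bond order that C3-C11 has made, all at the transition state.

Where does the step end for each alkene, once the bicyclic product has closed? The reaction energy in electronic energy between the separate, relaxed molecules of the two sides at ωB97M-V/def2-TZVP//B3LYP-D3(BJ)/def2-SVP in the gas phase for the nitro member, -23.3 kcal/mol, is higher than that for the methyl member, -24.7 kcal/mol.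

Finally, the two barriers again: the barrier in electronic energy above the separated molecules at B3LYP-D3(BJ)/def2-SVP in the gas phase for the nitro member, 12.6 kcal/mol, is higher than that for the methyl member, 9.8 kcal/mol.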